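Two bonds change in `C(C(=O)NC1CCCCC1)[C@H]1[N:9](CC(C)(OC1=O)C)CC.C[CH2:6][Br:7]>>C(C(NC1CCCCC1)=O)[C@H]1[N+:9](CC)(CC(C)(OC1=O)C)[CH2:6]C.[Br-:7]`: N9-C6 forms and C6-Br7 breaks. The drawing shows a displacement of halide from an alkyl halide by a tertiary amine. The substrate contains a six-membered ring of one nitrogen, one oxygen and four carbons, among them a carbon with two methyl groups and the carbonyl carbon of the ester group. N9 is that ring nitrogen and carries three carbons: an ethyl group, a ring methylene and the ring carbon next to the ester carbonyl, which bears a side chain with an amide group and a cyclohexyl ring. C6 is the methylene carbon of the bromoethane, bonded to a methyl group and to Br7. In the product N9 bears four carbons and a formal positive charge, and Br7 is a bromide anion. What do the two changing bonds look like at the transition state, and how does the geometry at C6 appear there? As references, the calculation places C6-Br7 at 1.96 Å in the path's first minimum and N9-C6 at 1.52 Å in the path's last minimum. The optimised saddle point has 1.98 Å for N9-C6 and 2.57 Å for C6-Br7 in the transition state. Around C6, the three reacting atoms stand with N9-C6-Br7 at 159° at the saddle. How far has each bond changed in that structure? Here GFN2-xTB supplied both the charges and the Wiberg bond orders. The transition state carries an N9-C6 bond order of 0.36 in the transition structure and a C6-Br7 bond order of 0.51. Which partner gives electrons? The substrate has given up charge at the transition state, and the bromoethane has taken up charge at the transition state. The neural network potential OrbMol v2 supplied the coordinates and energies. For this step, the scale is gas-phase free energy (298 K and 1 atm, low modes treated after Grimme), from the complex of both partners, except where stated. How high is the barrier for this step? The calculation gives a 32.6 kcal/mol barrier. One initial conformer underlies the barrier. The potential was trained to match ωB97M-V/def2-TZVPD.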